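Let us begin with what the forecaster could see: the structures, the bonds that change, the level and the medium. It could see no number of the calculation. We write the reaction on the board as it was drawn: `C[S:1]Cc1cccc(Cl)c1.COC(=O)[CH2:5][Cl:2]>>COC(=O)[CH2:5][S@@+:1](C)Cc1cccc(Cl)c1.[Cl-:2]`. As drawn, from left to right, this step is a bimolecular alkylation of a sulfide by an alkyl halide to a sulfonium salt. Partner A is `C[S:1]Cc1cccc(Cl)c1`, which bears S1, and partner B is `COC(=O)[CH2:5][Cl:2]`, which bears Cl2 and C5.

Let us read the drawing slowly. S1 carries a methyl group and a methylene that leads to a benzene ring, and that ring has a chlorine meta to the methylene. C5 is a methylene between the ester carbonyl carbon and Cl2. On the right-hand side S1 has three carbon neighbours and a formal positive charge, and Cl2 stands alone as chloride with a formal negative charge. Two neutral molecules on the left, a cation and an anion on the right. S1-C5 forms and C5-Cl2 breaks.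

Now we follow the forecaster with nothing but this drawing in front of it. The forecaster pictured a lone pair on S1 attacking C5. It reasoned that the ester carbonyl next to C5 should lower the barrier below that of a plain primary chloride. It expected solvent to moderate the cost of making a cation and an anion from two neutral molecules. From both arguments the forecaster inferred a figure for the barrier. The forecaster pictured a transition state with C5-Cl2 stretched appreciably and S1-C5 still quite long. It reasoned that a large, soft sulfur should stay at a long reach from C5. The forecaster guessed a length for each of the two bonds. The forecaster reasoned that both bonds would be stretched by comparable fractions and that the products would lie not much above the reactants. From that it concluded that the transition state would sit near the middle of the path.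

We leave the forecast there and go through the calculation at an easy pace, beginning with the geometry. The breaking bond starts from C5-Cl2 at 1.82 Å at the reactant end of the path, and the optimised structure of the saddle region has C5-Cl2 at 2.35 Å at the transition state. The forecast of 2.35 Å for C5-Cl2 is exactly the calculated value and counts as a hit. Over on the other side of the path we read S1-C5 at 1.83 Å at the product end of the path, and the computed structure has S1-C5 at 2.44 Å at the transition state. The forecast of 2.45 Å for S1-C5 is 0.01 Å longer than the calculated value and counts as a hit.

Let us stay at this point on the path and look at how the atoms move there. The structure has a single imaginary frequency of 417i cm-1. In that motion, S1-C5 makes up 48% of the stretching of the two forming and breaking bonds in the imaginary mode, and C5-Cl2 makes up 52% of the stretching of the two forming and breaking bonds in the imaginary mode. Along the path the bonds change in one stage.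

Lengths alone leave us wanting a second measure, so we bring one to the board. The charges are IAO charges and the bond orders are of Wiberg's kind, in the IAO basis, at B3LYP-D3(BJ)/ma-def2-SVP (with p functions on hydrogen). We write down S1-C5 with a bond order of 0.40 at the transition state and C5-Cl2 with a bond order of 0.43. Set against the two ends of the path, S1-C5 has made 42% of its change in bond order, and C5-Cl2 has made 56% of its change in bond order. The two forming and breaking bonds have made 49% of their change in bond order on average. On where this structure lies along the path, the blind forecast that the transition state would be central holds: this is a central transition state.

Charge moves between the partners as well. Partner A has given up 0.40 e of charge at the transition state, and partner B has taken up 0.40 e of charge at the transition state.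

That leaves the energies, and we should fix our convention before writing any of them down. The level is ωB97M-V/def2-TZVP//B3LYP-D3(BJ)/ma-def2-SVP (with p functions on hydrogen) in a conductor-like polarizable continuum model of acetonitrile and the energies are given in electronic energy with zero-point energy, unless something else is named; a barrier is counted from the separated molecules; the geometries were optimised in that medium too. Comparing the two sides of the equation on the board, the calculation arrives at a reaction energy of 1.9 kcal/mol in electronic energy with zero-point energy between the separate, relaxed molecules of the two sides at ωB97M-V/def2-TZVP//B3LYP-D3(BJ)/ma-def2-SVP (with p functions on hydrogen) in a conductor-like polarizable continuum model of acetonitrile. Next we pull the transition state apart into its two partners and ask what each one pays. The electronic distortion energy of partner B at B3LYP-D3(BJ)/ma-def2-SVP (with p functions on hydrogen) in a conductor-like polarizable continuum model of acetonitrile, 27.3 kcal/mol, is larger than that of partner A, 0.4 kcal/mol. The 0.4 kcal/mol of electronic energy to distort partner A, the 27.3 kcal/mol of electronic energy to distort partner B and the electronic interaction energy of -17.8 kcal/mol between them add up to the barrier of 9.9 kcal/mol in electronic energy above the separated molecules at B3LYP-D3(BJ)/ma-def2-SVP (with p functions on hydrogen) in a conductor-like polarizable continuum model of acetonitrile. The figure we have been working toward is a barrier of 20.0 kcal/mol in electronic energy with zero-point energy above the separated molecules at ωB97M-V/def2-TZVP//B3LYP-D3(BJ)/ma-def2-SVP (with p functions on hydrogen) in a conductor-like polarizable continuum model of acetonitrile. The blind forecast of 22.0 kcal/mol for the barrier in electronic energy with zero-point energy above the separated molecules at ωB97M-V/def2-TZVP//B3LYP-D3(BJ)/ma-def2-SVP (with p functions on hydrogen) in a conductor-like polarizable continuum model of acetonitrile lies 2.0 kcal/mol over the calculated value and counts as a hit.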